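`CCC(C)(C)[C:6]#[CH:7].C[BH:2]C>>CCC(C)(C)[C:6](=[CH2:7])[B:2](C)C`

`CC(C)(Br)[C:6]#[CH:7].C[BH:2]C>>CC(C)(Br)[C:6](=[CH2:7])[B:2](C)C`

The pair shown is made of two reactions of a single class: each time, from left to right as drawn, a hydroboration of an alkyne by a free monomeric borane, boron and hydrogen adding to one side over four centres.

The single change between the two structures is one group: the ethyl member carries an ethyl group where the bromo member carries a bromine atom. On the left-hand side of each reaction stand two molecules. One is a terminal alkyne, in which C6 is triply bonded to C7 and also bonded to a saturated carbon bearing two methyl groups and the varied group. The other is dimethylborane, in which B2 bears the hydrogen atom H2. On the right-hand side of each reaction stands one molecule, an alkenylborane. The bond changes are the same in both members. C6-B2 and C7-H2 are new bonds on the right-hand side, and B2-H2 is gone. C6-C7 is a triple bond on the left-hand side and a double bond on the right-hand side. The varied group stands on none of the atoms whose bonds change. On both sides it sits on the saturated carbon next to C6, so that this carbon lies between the group and C6.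

Neither the kind of energy nor the medium changes: each number is an electronic reaction energy in the gas phase; a difference of 1.0 kcal/mol or less is too close to call; above that, the lower reaction energy is the more negative or less positive one; structures are not part of the comparison: reactants and products are those optimised at B3LYP-D3(BJ)/def2-SVP for both levels; either member's reaction energy is a difference between the separate, relaxed molecules of the two sides: right-hand side less left-hand side.

For the reaction energy at B3LYP-D3(BJ)/def2-SVP the calculation returns -47.7 kcal/mol for the ethyl member and -52.6 kcal/mol for the bromo member, so that the bromo member lies 4.9 kcal/mol lower.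

The ethyl member's reaction energy at ωB97M-V/def2-TZVP amounts to -44.7 kcal/mol, the bromo member's to -49.7 kcal/mol: a difference of 5.0 kcal/mol, and the bromo member lies lower.

Run the bromo member's reaction forwards and the ethyl member's backwards, on paper: the energy of that exchange is the bromo member's reaction energy less the ethyl member's.

The shifts from B3LYP-D3(BJ)/def2-SVP to ωB97M-V/def2-TZVP are +3.0 kcal/mol (the ethyl member) and +2.9 kcal/mol (the bromo member); the difference reads -4.9 kcal/mol at B3LYP-D3(BJ)/def2-SVP and -5.0 kcal/mol at ωB97M-V/def2-TZVP and so changes by 0.1 kcal/mol.

In this class, where 90 pairs of 68 reactions are counted, the median shift of a reaction energy is 3.6 kcal/mol in size, the median change of a difference 0.3 kcal/mol; eight in ten differences change by 0.6 kcal/mol or less; ranking is possible at B3LYP-D3(BJ)/def2-SVP for 57 pairs: at ωB97M-V/def2-TZVP the ranking comes out the same in 54, opposite in none, too close to call in 3; this pair was itself counted for the class.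

Looking ahead to the next pair of this class, the difference at B3LYP-D3(BJ)/def2-SVP is kept as the estimate at ωB97M-V/def2-TZVP, with 0.6 kcal/mol either way covering eight cases out of ten; in 54 of the 57 ranked pairs the lower member stays the same; one reaction energy alone shifts by 3.6 kcal/mol in the median, at least double the 0.3 kcal/mol of a difference; the 0.6 kcal/mol reflects how the differences scatter, not how accurate either level is.

Held against that rule, this pair's difference changes by 0.1 kcal/mol, within the rule's 0.6 kcal/mol; at B3LYP-D3(BJ)/def2-SVP as at ωB97M-V/def2-TZVP, the lower reaction energy belongs to the bromo member.

How often such an estimate holds was counted on some computed cases of the class; for further cases it may hold less often.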